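`CC/[CH:7]=[C:8](/C(=[OH+])[CH:2]=[CH2:9])C(F)(F)F`

We have one bond to make, C9-C7, and the reaction as drawn is `CC/[CH:7]=[C:8](/C(=[OH+])[CH:2]=[CH2:9])C(F)(F)F>>CC[C@H:7]1[CH2:9][CH+:2]C(O)=[C:8]1C(F)(F)F`. No bond has to break. Let us read the left side with care. C7 carries the ethyl group and a hydrogen, and it is double-bonded to C8. C8 carries the trifluoromethyl group and the carbon that bears the positively charged oxygen. That carbon also carries C2, and C2 is double-bonded to the methylene end, C9.

Now the right side. C9-C7 forms, C9-C2 drops to a single bond, and C8-C7 drops to a single bond. A new double bond joins C8 to the carbon bearing oxygen, that oxygen is now a neutral hydroxyl group, and the formal positive charge stands on C2. The drawn product `CC[C@H]1C[CH+]C(O)=C1C(F)(F)F` has a five-membered ring.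

As drawn, from left to right, this step is a Nazarov cyclisation.

What stays open is the height of the climb. How high is it? And when one of us says "the barrier", which kind of energy, which level and which medium do we mean?

To fix our terms, barriers are counted from the reactant at its lowest located minimum; unless something else is named they are given in electronic energy, in the gas phase, at ωB97M-V/def2-TZVP//B3LYP-D3(BJ)/def2-SVP. The saddle point stands at a barrier of 17.9 kcal/mol in electronic energy above the reactant at its lowest located minimum at ωB97M-V/def2-TZVP//B3LYP-D3(BJ)/def2-SVP in the gas phase.

Now we walk through the kinds of energy, one entry at a time. The first stop is a barrier of 17.3 kcal/mol in electronic energy with zero-point energy above the reactant at its lowest located minimum at ωB97M-V/def2-TZVP//B3LYP-D3(BJ)/def2-SVP in the gas phase. Next on the board we write a barrier of 16.7 kcal/mol in enthalpy above the reactant at its lowest located minimum at ωB97M-V/def2-TZVP//B3LYP-D3(BJ)/def2-SVP in the gas phase. Then comes a barrier of 19.1 kcal/mol in free energy (harmonic, 1 atm) above the reactant at its lowest located minimum at ωB97M-V/def2-TZVP//B3LYP-D3(BJ)/def2-SVP in the gas phase. Our next entry is a barrier of 18.4 kcal/mol in free energy (low modes after Grimme, 1 atm) above the reactant at its lowest located minimum at ωB97M-V/def2-TZVP//B3LYP-D3(BJ)/def2-SVP in the gas phase.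

The standard state of a free energy for a dissolved species is the fixed reference concentration at which that species is counted. On that footing we write a barrier of 19.1 kcal/mol in free energy (harmonic, 1 M) above the reactant at its lowest located minimum at ωB97M-V/def2-TZVP//B3LYP-D3(BJ)/def2-SVP in the gas phase, and beside it a barrier of 18.4 kcal/mol in free energy (low modes after Grimme, 1 M) above the reactant at its lowest located minimum at ωB97M-V/def2-TZVP//B3LYP-D3(BJ)/def2-SVP in the gas phase.

Now the level of theory. With the saddle point and the minima on both sides kept as optimised at B3LYP-D3(BJ)/def2-SVP, the barrier in electronic energy above the reactant at its lowest located minimum in the gas phase comes to 19.3 kcal/mol at B3LYP-D3(BJ)/def2-SVP, 19.1 kcal/mol at B3LYP-D3(BJ)/6-31G(d), 19.3 kcal/mol at B3LYP-D3(BJ)/def2-TZVP, 17.6 kcal/mol at M06-2X/6-311+G(d,p) and 17.9 kcal/mol at ωB97M-V/def2-TZVP. Beside that row on the board, set against B3LYP-D3(BJ)/def2-SVP, B3LYP-D3(BJ)/6-31G(d)//B3LYP-D3(BJ)/def2-SVP moves the barrier, counted from the reactant at its lowest located minimum, by 0.2 kcal/mol, which counts as about the same, both in electronic energy in the gas phase. We add that set against B3LYP-D3(BJ)/def2-SVP, B3LYP-D3(BJ)/def2-TZVP//B3LYP-D3(BJ)/def2-SVP moves the barrier, counted from the reactant at its lowest located minimum, by 0.0 kcal/mol, which counts as about the same, both in electronic energy in the gas phase. We note as well that set against B3LYP-D3(BJ)/def2-SVP, M06-2X/6-311+G(d,p)//B3LYP-D3(BJ)/def2-SVP lowers the barrier, counted from the reactant at its lowest located minimum, by 1.7 kcal/mol, both in electronic energy in the gas phase.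

Last we put a continuum around the cation, and two solvents go on the board. Going from the gas phase to a conductor-like polarizable continuum model of toluene at B3LYP-D3(BJ)/def2-SVP, in electronic energy, lowers the barrier, counted from the reactant at its lowest located minimum, by 1.9 kcal/mol. With the other model, going from the gas phase to the SMD (solvation model based on density) continuum model of toluene at B3LYP-D3(BJ)/def2-SVP, in electronic energy, lowers the barrier, counted from the reactant at its lowest located minimum, by 2.7 kcal/mol. For the second solvent, going from the gas phase to a conductor-like polarizable continuum model of acetonitrile at B3LYP-D3(BJ)/def2-SVP, in electronic energy, lowers the barrier, counted from the reactant at its lowest located minimum, by 3.3 kcal/mol. With its other model, going from the gas phase to the SMD (solvation model based on density) continuum model of acetonitrile at B3LYP-D3(BJ)/def2-SVP, in electronic energy, lowers the barrier, counted from the reactant at its lowest located minimum, by 4.8 kcal/mol.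

Where does the step lead? The step has a 1.2 kcal/mol reaction energy in electronic energy between the minima at the two ends of the path at B3LYP-D3(BJ)/def2-SVP in the gas phase. We also write a 0.4 kcal/mol reaction energy in electronic energy between the minima at the two ends of the path at ωB97M-V/def2-TZVP//B3LYP-D3(BJ)/def2-SVP in the gas phase.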